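The bonds that have to be made and broken are read off the labelled reaction `C[S@@:8](=[O:4])[CH2:6][CH2:7]c1ccoc1>>C[S:8][OH:4].c1cc([CH:7]=[CH2:6])co1`. As drawn, from left to right, this step is a sulfoxide syn elimination. The new bond on the product side is H7-O4, and the two bonds that are gone are H7-C7 and C6-S8. On the left stands a single molecule, the sulfoxide `C[S@@:8](=[O:4])[CH2:6][CH2:7]c1ccoc1`, in which a two-carbon chain, C6 and C7, links sulfur S8 to a furan ring. S8 carries O4, drawn with a double bond, together with a methyl group, and the drawing gives S8 a defined configuration. C6 and C7 are both methylene carbons, and H7 is one of the two hydrogens on C7. That carbon is joined to the furan ring through a ring carbon that has no bond to the ring oxygen. On the right stand two molecules. One is methanesulfenic acid, `C[S:8][OH:4]`, in which O4 bears the former H7 as a hydroxyl group on S8; its sulfur-oxygen bond is drawn single, and its sulfur has no drawn configuration. The other is a vinylfuran, `[CH2:6]=[CH:7]c1ccoc1`, in which C7-C6 rises to a double bond. C6 is its methylene end, and C7 is the alkene carbon attached to the ring. The hydrogen and the sulfur are lost from neighbouring carbons, H7 from C7 and S8 from C6. In this class one molecule becomes two; everything here is at B3LYP-D3(BJ)/def2-SVP in the gas phase, the geometries and harmonic frequencies too; both reaction energies are differences between the separate, relaxed molecules of the two sides, product side less reactant side; free energies are for ideal gases at 298.15 K, each species at 1 atm. This step's reaction energy is 9.9 kcal/mol in electronic energy and -5.3 kcal/mol in free energy: a correction of -15.2 kcal/mol. -13.0 kcal/mol is the entropy term by itself: splitting one molecule into two trades vibration for translation and rotation; the remaining -2.2 kcal/mol of the correction comes from zero-point energy and thermal enthalpy. Taking every class together, over 8,144 computed steps in which one molecule becomes two, none larger than 24 non-hydrogen atoms, the median correction is -15.1 kcal/mol, four in five from -17.1 kcal/mol to -13.3 kcal/mol; where no class is known, take 15.1 kcal/mol off the electronic reaction energy and keep a margin of 2.0 kcal/mol. The margin is too narrow for some kinds of splitting, though, which take off about 18 kcal/mol. Counting this class alone, 93 steps give a median correction of -15.5 kcal/mol, four in five between -17.1 kcal/mol and -14.4 kcal/mol; this step lies inside that range. To estimate the reaction energy in free energy of a further step of this class, take 15.5 kcal/mol off its electronic reaction energy and allow 1.6 kcal/mol (how far that range reaches from its median); the two margins come from how far the corrections scatter; the error of the level itself is in neither. For this step the count of molecules alone leads to -5.2 kcal/mol, the calculation to -5.3 kcal/mol: a gap of 0.1 kcal/mol, inside the count's margin of 2.0 kcal/mol. With the class's median instead, 9.9 kcal/mol less 15.5 kcal/mol makes -5.6 kcal/mol, 0.3 kcal/mol away from the computed -5.3 kcal/mol, inside the class's margin of 1.6 kcal/mol; here the coarser rule comes nearer. The def2-SVP basis is too small for the bonds of oxidised sulfur. B3LYP-D3(BJ)/def2-SVP puts this step's electronic reaction energy too low: on the same geometries ωB97M-V/def2-TZVP gives +17.1 kcal/mol.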